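In the reaction `COC(=O)C[C:4]#[N+:2][S-:5].c1coc([C:8]#[CH:6])c1>>COC(=O)C[c:4]1[n:2][s:5][cH:6][c:8]1-c1ccco1`, C4 carries a methylene group that joins it to the methyl ester, and N2 stands between C4 and the terminal S5, with a formal positive charge on nitrogen and a formal negative charge on sulfur. In the other reactant, C8 carries the furan ring and the terminal C6 carries a hydrogen. Two bonds form as drawn: C4-C8 joins the carbon bearing the ester side chain to the carbon bearing the furan ring, and S5-C6 joins sulfur to the terminal alkyne carbon. The product holds a new five-membered ring of one nitrogen, one sulfur and three carbons, with the furan ring and the ester group intact as substituents. The step drawn here, read from left to right, is a 1,3-dipolar cycloaddition of a nitrile sulfide to an alkyne.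

The saddle point of this step and the minima on both sides were optimised at B3LYP-D3(BJ)/def2-SVP, and the energies at M06-2X/6-311+G(d,p) and PBE0-D3(BJ)/def2-TZVP are single points on those same structures. How high is the barrier to forming C4-C8 and S5-C6 at the level of the geometry, and how far does that number differ at the other two levels? Throughout, energies are given in electronic energy at B3LYP-D3(BJ)/def2-SVP in the gas phase, unless something else is named, and a barrier is counted from the separated molecules. For the first single-point level, set against B3LYP-D3(BJ)/def2-SVP, M06-2X/6-311+G(d,p)//B3LYP-D3(BJ)/def2-SVP raises the barrier, counted from the separated molecules, by 4.7 kcal/mol, both in electronic energy in the gas phase. For the second, set against B3LYP-D3(BJ)/def2-SVP, PBE0-D3(BJ)/def2-TZVP//B3LYP-D3(BJ)/def2-SVP raises the barrier, counted from the separated molecules, by 3.2 kcal/mol, both in electronic energy in the gas phase. Now the barriers themselves, beginning with the level of the geometry. Keeping the structures of the saddle point and of the minima on both sides as B3LYP-D3(BJ)/def2-SVP gave them, the barrier in electronic energy above the separated molecules in the gas phase is 2.1 kcal/mol at B3LYP-D3(BJ)/def2-SVP, 6.8 kcal/mol at M06-2X/6-311+G(d,p) and 5.3 kcal/mol at PBE0-D3(BJ)/def2-TZVP.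

What remains is the energy between the two sides of the step, with the reactants `COC(=O)CC#[N+][S-]` and `C#Cc1ccco1` on the left and the ring product `COC(=O)Cc1nscc1-c1ccco1` on the right. The calculation gives a reaction energy in electronic energy between the separate, relaxed molecules of the two sides at B3LYP-D3(BJ)/def2-SVP in the gas phase that comes to -85.7 kcal/mol. The first single point yields a reaction energy in electronic energy between the separate, relaxed molecules of the two sides at M06-2X/6-311+G(d,p)//B3LYP-D3(BJ)/def2-SVP in the gas phase that comes to -84.2 kcal/mol. The second single point yields a reaction energy in electronic energy between the separate, relaxed molecules of the two sides at PBE0-D3(BJ)/def2-TZVP//B3LYP-D3(BJ)/def2-SVP in the gas phase that comes to -94.0 kcal/mol.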